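I start with the drawing. `CO[c:5]1[cH:2][cH:4]c(=O)o[cH:6]1.C[C:9]#[C:8]C(F)(F)F>>CO[C:5]1=[CH:2][C@H:4]2C(=O)O[C@@H:6]1[C:8](C(F)(F)F)=[C:9]2C` On the ring, C5 carries the methoxy group. C5 is bonded to C2 and to C6, and each of those two carries one hydrogen. C6 is also bonded to the ring oxygen. C4 carries one hydrogen and is bonded to C2 and to the carbonyl carbon. On the alkyne, C8 carries the trifluoromethyl group and C9 carries the methyl group.

Now I pair the atoms as drawn. C9 goes to C4, and C8 goes to C6. So C4-C9 forms and C6-C8 forms. In the product, three bridges of two atoms each join C4 and C6: the carbonyl carbon with the ring oxygen, C2 with C5, and C9 with C8. The drawing puts a double bond between C2 and C5 and another between C8 and C9.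

The step drawn here, read from left to right, is a Diels-Alder reaction of a 2-pyrone with an alkyne.

Three questions are open. How high is the barrier of this step? How far does that number move when the level changes and the geometries stay put? Where does the step end?

I need a number now, and a convention for it. What follows is electronic energy at ωB97M-V/def2-TZVP on geometries from B3LYP-D3(BJ)/def2-SVP in the gas phase wherever nothing else is named, with each barrier counted from the separated molecules. The calculation gives a barrier in electronic energy above the separated molecules at ωB97M-V/def2-TZVP//B3LYP-D3(BJ)/def2-SVP in the gas phase that comes to 18.7 kcal/mol.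

That is one number for one saddle point. I keep the structures and swap the level. On the geometries optimised at B3LYP-D3(BJ)/def2-SVP, the saddle point's and those of the minima on both sides, the barrier in electronic energy above the separated molecules in the gas phase comes to 13.3 kcal/mol at B3LYP-D3(BJ)/def2-SVP, 12.4 kcal/mol at B3LYP-D3(BJ)/6-31G(d), 15.1 kcal/mol at PBE0-D3(BJ)/def2-TZVP, 21.6 kcal/mol at ωB97X-D/def2-TZVP and 18.7 kcal/mol at ωB97M-V/def2-TZVP.

Now I take the other levels one by one, each against the level that made the geometries. In electronic energy in the gas phase, the change from B3LYP-D3(BJ)/def2-SVP to B3LYP-D3(BJ)/6-31G(d)//B3LYP-D3(BJ)/def2-SVP moves the barrier, counted from the separated molecules, by 0.9 kcal/mol, which counts as about the same. Next, in electronic energy in the gas phase, the change from B3LYP-D3(BJ)/def2-SVP to PBE0-D3(BJ)/def2-TZVP//B3LYP-D3(BJ)/def2-SVP raises the barrier, counted from the separated molecules, by 1.8 kcal/mol. Then, in electronic energy in the gas phase, the change from B3LYP-D3(BJ)/def2-SVP to ωB97X-D/def2-TZVP//B3LYP-D3(BJ)/def2-SVP raises the barrier, counted from the separated molecules, by 8.3 kcal/mol.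

That leaves the end of the path. The step has a reaction energy in electronic energy between the minima at the two ends of the path at ωB97M-V/def2-TZVP//B3LYP-D3(BJ)/def2-SVP in the gas phase that comes to -35.6 kcal/mol. The step shows a reaction energy in electronic energy between the minima at the two ends of the path at B3LYP-D3(BJ)/def2-SVP in the gas phase that comes to -30.8 kcal/mol.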